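Question: for the step `FC(c1ccc(-c2ccc(cc2)-c2[c:4]([Cl:9])nc([C@@H]3CCCN3C([C@H](C(C)C)NC(OC)=O)=O)[nH]2)cc1)(F)F.C1CC[NH:7]C1>>n1[c:4](c(-c2ccc(cc2)-c2ccc(cc2)C(F)(F)F)[nH]c1[C@@H]1CCCN1C([C@@H](NC(=O)OC)C(C)C)=O)[NH+:7]1CCCC1.[Cl-:9]`, which bonds change, what does the transition state look like, and how high is the barrier?

The substrate carries an imidazole ring, five atoms of which two are nitrogen. C4 is a member of that ring and bears Cl9. One ring neighbour of C4 is a nitrogen without hydrogen; the other is a ring carbon that bears a phenyl ring, and this phenyl ring carries a second one with a trifluoromethyl group. The remaining ring nitrogen bears a hydrogen, and the carbon between the two nitrogens bears a saturated ring whose nitrogen is part of an amide. N7 is the nitrogen of the pyrrolidine and bears one hydrogen. On the product side C4 is bonded to N7, N7 bears a hydrogen and a formal positive charge, and Cl9 is a chloride anion. Two bonds change: C4-N7 forms and C4-Cl9 breaks.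

As drawn, the step is an attack by a neutral amine on a heteroaryl carbon that carries chlorine.

In this answer, GFN2-xTB provided the Wiberg bond orders and the charges. At the transition state, how long are C4-N7 and C4-Cl9, what are their bond orders, and which partner gives electrons?

The saddle point shows lengths of 1.79 Å for C4-N7 and 1.95 Å for C4-Cl9 in the transition state. The computed structure shows C4-N7 with a bond order of 0.52 and C4-Cl9 with a bond order of 0.73. Beside this stand C4-Cl9 measuring 1.72 Å at the reactant end of the path and C4-N7 measuring 1.44 Å at the product end of the path. On the question of electrons, the pyrrolidine has given up charge at the saddle point, and the substrate has taken up charge at the transition state.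

Two questions remain: how high is the climb, and where does the step finish? As for the energies, barriers count from the partners' complex, as gas-phase free energy (Grimme's treatment of low modes, 298 K, 1 atm), where nothing else is named. The origin of energies and coordinates is OrbMol v2, a neural network potential. The calculation arrives at a 37.6 kcal/mol barrier. The step comes out with a -13.2 kcal/mol reaction energy, from one end of the path to the other, with the products together as an ion pair. One starting conformer lies behind the barrier. The potential imitates ωB97M-V with def2-TZVPD. A shift fitted to DFT on related steps lowered the energy of the saddle point by three tenths of a kcal/mol.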